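`N/[CH:3]=[C:8](\N)C[C:1](O)=[O:2]`

The bonds to make and to change run among C1, O2, C3 and C8 of `N/[CH:3]=[C:8](\N)C[C:1](O)=[O:2]>>N[CH:3]1[O:2][C:1]2(O)C[C:8]21N`. This step is classed by the bonds that change in it: a carbon-carbon bond forms, a carbon-oxygen bond forms, a carbon-carbon double bond becomes a single bond and a carbon-oxygen double bond becomes a single bond; the other members are steps that start from one molecule, taken from a public data set and computed anew, that share this pattern. For the class it counts which bonds change and which of them share an atom, nothing else in the molecule; no member has more than 9 non-hydrogen atoms.

The reactant is an open chain of four carbons, with a carboxylic acid at one end and an alkene bearing two amino groups at the other. C1 is the acid carbon: it carries the hydroxyl group, the carbonyl oxygen O2 and a methylene group. That methylene group joins C1 to C8. C8 carries an amino group and is double-bonded to C3, and C3 carries the other amino group and one hydrogen. C1-C8 forms between the acid carbon and the alkene carbon next to the methylene group, and C8-C3 drops to a single bond. C3-O2 forms between the far alkene carbon and the carbonyl oxygen, and C1-O2 drops to a single bond. The product is a fused bicycle: a three-membered ring of C1, C8 and the methylene carbon shares the new C1-C8 bond with a four-membered ring of C1, O2, C3 and C8. C1 and C8 are the two shared ring atoms, C1 with its hydroxyl group and C8 with its amino group. C3 is a ring carbon with an amino group and a hydrogen, and O2 is now the ring oxygen between C1 and C3.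

Gas phase, electronic energies, barriers from the minimum at the reactant end of the path; the geometries come from B3LYP-D3(BJ)/def2-SVP. The barrier of this step: 64.1 kcal/mol at B3LYP/def2-SVP; 63.5 kcal/mol at B3LYP-D3(BJ)/def2-SVP; the move, -0.6 kcal/mol. Its class, 118 steps computed alike, has a median of -0.4 kcal/mol for that change, with eight of ten from -0.9 kcal/mol to +0.4 kcal/mol: this step lies inside that span. In the median the class hardly moves, by -0.4 kcal/mol: what matters is the allowance; for a next step of this class computed alike, add the class's median to its barrier at B3LYP/def2-SVP and allow 0.8 kcal/mol either way for the barrier at B3LYP-D3(BJ)/def2-SVP: of the steps counted, eight of ten or more bear that out. On this step itself the barrier at B3LYP/def2-SVP lies 0.6 kcal/mol from the one at B3LYP-D3(BJ)/def2-SVP; the median added brings it to 63.7 kcal/mol, 0.2 kcal/mol away: within the allowance. This step belongs to the 118 steps counted.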